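Two molecules are drawn: a five-membered carbon ring holding two conjugated double bonds and a methyl group, and an aldehyde carrying a trifluoromethyl group. The whole reaction is `C[C:3]1=[CH:5][CH:2]=[CH:7]C1.FC(F)(F)[CH:9]=[O:8]>>C[C@@:3]12C[C@@H:7]([CH:2]=[CH:5]1)[O:8][C@@H:9]2C(F)(F)F`. Two bonds form, C3-C9 and C7-O8, and the product is a bridged bicycle with an oxygen atom in it. Partner A is `C[C:3]1=[CH:5][CH:2]=[CH:7]C1`, which bears C2, C3, C5 and C7, and partner B is `[O:8]=[CH:9]C(F)(F)F`, which bears O8 and C9. The reacting atoms close a ring of six atoms at the exo transition state. At the reactant end of the path the two partners lie side by side in one complex.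

The IAO charges on the labelled atoms, at B3LYP-D3(BJ)/def2-SVP, in e, each at the reactant end of the path, at the transition state and at the product end: C3 0.02, 0.02, 0.03; C5 -0.18, -0.10, -0.14; C2 -0.16, -0.16, -0.16; C7 -0.14, 0.01, 0.08; C9 0.22, 0.08, 0.04; O8 -0.33, -0.45, -0.41.

C9 is the aldehyde carbon, next to the trifluoromethyl group, and O8 is the oxygen doubly bonded to it. In the calculation, on the way to the transition state C9 and O8 have become more negative by 0.14 e and 0.12 e: the two largest such shifts among the labelled atoms. C7 is the unsubstituted end of the diene unit, next to the ring's methylene group, and it is the carbon that bonds to O8. The computed charges show that among the labelled atoms C7 has become more positive by 0.15 e on the way to the transition state, more than any other.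

The Wiberg bond orders (IAO basis, at B3LYP-D3(BJ)/def2-SVP) of the bonds that change, again at the reactant end of the path, the transition state and the product end: C3-C9 0.02, 0.48, 0.93; C7-O8 0.00, 0.33, 0.90; C5-C2 1.13, 1.49, 1.90; C3-C5 1.73, 1.29, 0.99; C2-C7 1.81, 1.40, 1.00; C9-O8 1.94, 1.42, 0.98.

C3 is the ring carbon that bears the methyl group, and its new bond runs to the aldehyde carbon C9. C3-C9 makes up 65% of the stretching of the two forming bonds in the transition state's imaginary mode (466i cm-1): the largest share.

Both partners have to bend away from their resting shapes for the carbon ring and the carbonyl group to meet. By the computed split, to reach its shape at the transition state partner A needs 22.9 kcal/mol of electronic energy and partner B 17.7 kcal/mol at B3LYP-D3(BJ)/def2-SVP in the gas phase: the larger part of the distortion is partner A's. Against that cost the calculation sets an electronic interaction energy of -31.9 kcal/mol between the two distorted partners at the transition state at B3LYP-D3(BJ)/def2-SVP in the gas phase. Added up over the changing bonds that end at one atom, the Wiberg orders at the reactant end of the path, at the transition state and at the product end come to: C9 (C3-C9 and C9-O8): 1.96, 1.90, 1.91, the same within 0.10 at all three; O8 (C7-O8 and C9-O8): 1.94, 1.75, 1.88, lowest at the transition state; C7 (C7-O8 and C2-C7): 1.81, 1.73, 1.90, at the transition state neither lowest nor highest by as much as 0.10.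

For the carbon ring and the aldehyde going to the bicycle, the computed climb is a barrier of 13.9 kcal/mol in electronic energy above the separated molecules at ωB97M-V/def2-TZVP//B3LYP-D3(BJ)/def2-SVP in the gas phase.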